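In `COC(=O)[N:2]=[N+:3]=[N-:9]` the methyl ester group sits on N2, at one end of the chain of three nitrogens, while N9 at the other end carries no substituent and N3 stands between them. In `O=[N+]([O-])[CH:1]=[CH2:8]` the nitro group sits on C1, and C8 is a bare methylene end; a double bond joins the two carbons. Each end of the nitrogen chain can bond to either carbon, and two bonds form on each path. The paths differ in which atoms those bonds join. One path, `COC(=O)[N:2]=[N+:3]=[N-:9].O=[N+]([O-])[CH:1]=[CH2:8]>>COC(=O)[N:2]1[N:3]=[N:9][CH2:8][C@@H:1]1[N+](=O)[O-]`, forms N2-C1 and N9-C8, places the substituted carbon at the substituted nitrogen, and gives `COC(=O)N1N=NC[C@@H]1[N+](=O)[O-]`. The rival path, `COC(=O)[N:2]=[N+:3]=[N-:9].O=[N+]([O-])[CH:1]=[CH2:8]>>COC(=O)[N:2]1[N:3]=[N:9][C@H:1]([N+](=O)[O-])[CH2:8]1`, forms N2-C8 and N9-C1, places the substituted carbon at the terminal nitrogen, and gives `COC(=O)[N:2]1[CH2:8][C@@H:1]([N+](=O)[O-])[N:9]=[N:3]1`. Both products hold a five-membered ring of three nitrogens and two carbons, and in both C1-C8 drops to a single bond, as does N2-N3.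

The forecaster reasoned that the nitro group would outweigh the ester group as an acceptor. It mistook N9 for the nucleophilic end of the azide and N2 for the electrophilic end; in an azide the substituted nitrogen is the nucleophilic end and the terminal nitrogen the electrophilic one. The forecaster thought that C8 would be the carbon where a nucleophile adds. C1 was expected to act as the carbanion-like carbon seeking an electrophilic atom. The forecaster expected that N9 would bond to C8 and N2 to C1. On that mistaken view of the azide, the other pairing was expected to be electronically mismatched. The forecaster reasoned that the ester group would lessen the donor ability of the azide and temper the preference. The forecaster expected that the substituted carbon at substituted nitrogen path would have the lower barrier. The forecaster also guessed a size for the gap between the two barriers.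

Energies are given in electronic energy at ωB97M-V/def2-TZVP//B3LYP-D3(BJ)/def2-SVP in the gas phase and a barrier is counted from the separated molecules, unless something else is named. Now the order of the two barriers in the calculation. The blind forecast that the substituted carbon at substituted nitrogen path would have the lower barrier does not hold: the barrier in electronic energy above the separated molecules at ωB97M-V/def2-TZVP//B3LYP-D3(BJ)/def2-SVP in the gas phase on the substituted carbon at substituted nitrogen path, 20.4 kcal/mol, is higher than that on the substituted carbon at terminal nitrogen path, 18.2 kcal/mol. As for the size of the computed gap, the blind forecast of 3.0 kcal/mol for the gap by which the substituted carbon at substituted nitrogen path would lie below the other, both barriers taken in electronic energy above the separated molecules at ωB97M-V/def2-TZVP//B3LYP-D3(BJ)/def2-SVP in the gas phase, came out 5.2 kcal/mol too large.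

The saddle points themselves come next, each holding its two forming bonds at distances that the drawn structures leave open. By bond order is meant the Wiberg bond order in the IAO basis, by charge the IAO charge, at B3LYP-D3(BJ)/def2-SVP. The transition state of the path that joins N2 to C1 has a ring of five reacting atoms. N2-C1 at the transition state of the substituted carbon at substituted nitrogen path, 2.11 Å, is longer than N9-C8, 2.06 Å. The rival saddle point pairs the same atoms the other way round. N2-C8 at the transition state of the substituted carbon at terminal nitrogen path, 2.03 Å, is shorter than N9-C1, 2.25 Å. For the position of these saddle points along the reaction coordinate, the transition state is early in both paths.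

With both barriers and both geometries in hand, the substituted carbon at terminal nitrogen path is favoured over the substituted carbon at substituted nitrogen path, of the paths computed. The barrier in electronic energy above the separated molecules at ωB97M-V/def2-TZVP//B3LYP-D3(BJ)/def2-SVP in the gas phase of the substituted carbon at substituted nitrogen path lies 2.2 kcal/mol above that of the substituted carbon at terminal nitrogen path.

What separates the two saddle points can be taken one atom at a time. At the nitrogen ends of the forming ring, the two paths are about the same in the charge on N2 and the charge on N9, all at the transition state. The carbons carry the contrast. The saddle point of the path that joins N2 to C1 has C1 with a charge of -0.05 e at the transition state of the substituted carbon at substituted nitrogen path and C8 with a charge of -0.28 e. The saddle point of the path that joins N2 to C8 has C1 with a charge of -0.14 e at the transition state of the substituted carbon at terminal nitrogen path and C8 with a charge of -0.20 e.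

The two ring products come next, with the nitro group on the carbon beside N2 in one and on the carbon beside N9 in the other. The reaction energy in electronic energy between the separate, relaxed molecules of the two sides at ωB97M-V/def2-TZVP//B3LYP-D3(BJ)/def2-SVP in the gas phase on the substituted carbon at terminal nitrogen path, -28.4 kcal/mol, is higher than that on the substituted carbon at substituted nitrogen path, -32.2 kcal/mol. The energies of the same two saddle points can also be taken from the geometry optimisation itself. The barrier in electronic energy above the separated molecules at B3LYP-D3(BJ)/def2-SVP in the gas phase on the substituted carbon at substituted nitrogen path, 13.3 kcal/mol, is higher than that on the substituted carbon at terminal nitrogen path, 11.7 kcal/mol.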